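Which bonds have to be made and broken in `CCC[C-:6]([CH:8]=[CH2:9])[N+:1]#[C:2]C>>CCC[C:6]1=[CH:8][CH2:9][C:2](C)=[N:1]1`?

C2-C9 is the one bond that has to be made, and it joins the carbon of the triple bond to the methylene end of the vinyl group. As drawn, from left to right, this step is a 1,5-electrocyclisation of a C-vinyl nitrile ylide. The reactant is an open-chain ylide: C6 carries the formal negative charge and N1 the formal positive charge. The product is a neutral five-membered ring holding one nitrogen atom, and both formal charges are gone from the drawing. No bond is drawn as lost entirely, and the new bond is paid for among the multiple bonds. C8-C9 drops to a single bond, while C6-C8 rises to a double bond. The triple bond at N1 is a double bond on the product side. C2 carries a methyl group, C6 carries a propyl chain, and C9 carries two hydrogens. For both reaction energies the reactant side's energy is taken off the product side's: a difference between the reactant and the product, each at its lowest located minimum; the geometries, the harmonic frequencies and the energies all come from one level, B3LYP-D3(BJ)/def2-SVP in the gas phase; in this class one molecule becomes another; free energies are for ideal gases at 298.15 K, each species at 1 atm. In electronic energy the reaction energy is -43.1 kcal/mol, in free energy -40.0 kcal/mol: this step's correction comes to +3.1 kcal/mol. Of this correction +0.9 kcal/mol is zero-point energy and thermal enthalpy and +2.2 kcal/mol the entropy term. Over all 14,077 computed steps in which one molecule becomes another, whatever their class, none larger than 26 non-hydrogen atoms, the middle one of the corrections is 0.0 kcal/mol; four in five stay between -1.7 kcal/mol and +2.8 kcal/mol; where no class is known, nothing is added to the electronic reaction energy; keep a margin of 2.8 kcal/mol. In this class by itself 99 steps are counted: a median correction of +3.4 kcal/mol, with four in five from +2.6 kcal/mol to +4.0 kcal/mol; this step lies inside that range. The finer rule puts the reaction energy in free energy of a further step of the class at its electronic reaction energy plus 3.4 kcal/mol, margin 0.8 kcal/mol (how far that range reaches from its median); it is the correction's spread that the margin measures: how accurate the reaction energy is at this level is another matter. This step by the coarser rule: -43.1 kcal/mol unchanged, against -40.0 kcal/mol from the calculation, a gap of 3.1 kcal/mol, outside that rule's margin of 2.8 kcal/mol. The class's rule, worked likewise: -43.1 kcal/mol plus 3.4 kcal/mol gives -39.7 kcal/mol, 0.3 kcal/mol from the computed -40.0 kcal/mol, inside the class's margin of 0.8 kcal/mol; of the two the class's rule lands nearer. On the same geometries the more reliable ωB97M-V/def2-TZVP gives this step an electronic reaction energy of -52.6 kcal/mol.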